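Which bonds have to be made and broken in `C[SiH:5](C)[C:2](c1cccc([N+](=O)[O-])c1)=[O:4]>>C[SiH:5](C)[O:4][C:2]c1cccc([N+](=O)[O-])c1`? Si5-O4 is the new bond on the product side, and Si5-C2 is gone from it.

As drawn, from left to right, this step is a 1,2-shift of silicon from carbon to oxygen in an acylsilane.

What is the molecule on the left? Its carbonyl carbon, C2, has three partners: O4 through a double bond, Si5 through a single bond, and one carbon of a benzene ring. O4 has C2 as its sole partner. Si5 also bears two methyl groups and one hydrogen.

What stands on the ring? A nitro group lies meta to the ring carbon that bears C2. Its nitrogen carries a formal positive charge and one of its oxygens a formal negative charge, which leaves the molecule neutral overall.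

What is the molecule on the right? It is a siloxycarbene. C2 is drawn with two single bonds, one to O4 and one to the ring carbon, and it carries no hydrogen and no formal charge.

What becomes of the link between C2 and O4? C2-O4 drops to a single bond, and O4 now bridges C2 and Si5.

The geometries come from B3LYP-D3(BJ)/def2-SVP and stay the same at both levels; by reaction energy is meant the difference between the reactant and the product, each at its lowest located minimum; electronic energies in the gas phase are used throughout.

This step's reaction energy reads 30.9 kcal/mol at B3LYP-D3(BJ)/def2-SVP and 24.3 kcal/mol at ωB97M-V/def2-TZVP; that is a shift of -6.6 kcal/mol.

Within the class, over 105 counted steps, the median shift is -6.6 kcal/mol and eight of ten fall between -6.9 kcal/mol and -6.3 kcal/mol; this step, one of those counted, lies inside that span.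

For a further step in this class, the estimate of the reaction energy at ωB97M-V/def2-TZVP is the value at B3LYP-D3(BJ)/def2-SVP less 6.6 kcal/mol, allowing 0.3 kcal/mol (how far that span reaches from its median); what the margin covers is the shift's spread among the counted steps, not the error of either level.

On this step 30.9 kcal/mol less 6.6 kcal/mol gives 24.3 kcal/mol, which is the value computed at ωB97M-V/def2-TZVP to the tenth.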